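The question is which bonds change, and between which labelled atoms, in the step `Brc1ccc([C:9](=[O:7])/[CH:8]=[CH:1]\[O:5][SiH3:2])cc1>>Brc1ccc(/[C:9]([O:7][SiH3:2])=[CH:8]/[CH:1]=[O:5])cc1`.

In the reactant `Brc1ccc([C:9](=[O:7])/[CH:8]=[CH:1]\[O:5][SiH3:2])cc1`, C9 bears a para-bromophenyl group and the carbonyl oxygen O7, while the silyl group, Si2 with its three hydrogens, sits on O5, which is bonded to C1. C8 and C1 are joined by a double bond, each of them carries one hydrogen, and C8 is bonded to C9. The product is `Brc1ccc(/[C:9]([O:7][SiH3:2])=[CH:8]/[CH:1]=[O:5])cc1`.

As drawn, from left to right, this step is a 1,5-shift of a silyl group between the two oxygens of a silyl enol ether of a 1,3-dicarbonyl compound.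

Si2 leaves O5 and passes to O7: the O5-Si2 bond breaks and the O7-Si2 bond forms. In the same step O7-C9 drops to a single bond and C9-C8 rises to a double bond. C8-C1 drops to a single bond and C1-O5 rises to a double bond. C9, the ketone carbon of the reactant, is an enol ether carbon in the product, bearing the silyloxy oxygen O7. C1, the enol ether carbon of the reactant, is an aldehyde carbon in the product.

A barrier is counted from the reactant at its lowest located minimum; the geometries are those optimised in the gas phase, and a solvent model enters by single-point energies on them; every barrier here is an electronic energy at B3LYP-D3(BJ)/def2-SVP.

This step's barrier stands at 4.1 kcal/mol in a conductor-like polarizable continuum model of acetonitrile and at 3.9 kcal/mol in the SMD (solvation model based on density) continuum model of acetonitrile; that makes a shift of -0.2 kcal/mol.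

In the class as counted, 171 steps, this change of model moves the barrier by -0.2 kcal/mol in the median; -0.3 kcal/mol to -0.2 kcal/mol covers eight of ten steps; this step belongs to those counted and lies at the upper edge of that span.

Should a further step of the class come up, take 0.2 kcal/mol off its barrier in the conductor-like model of acetonitrile to estimate the one in the SMD model of acetonitrile, the margin being 0.1 kcal/mol, the farthest that the span runs from its median; the margin speaks of the shift alone and leaves open whether either model is right.

Put to this step, the rule gives 4.1 kcal/mol less 0.2 kcal/mol, or 3.9 kcal/mol: to the tenth the barrier computed in the SMD model of acetonitrile; the barrier in the conductor-like model of acetonitrile, left as it is, lies 0.2 kcal/mol from the value computed in the SMD model of acetonitrile.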